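`CC[C:9]#[C:1][CH2:4][O:3][S:2]CC(C)(C)C`

One bond forms and one breaks in this case: C9-S2 forms and C4-O3 breaks in `CC[C:9]#[C:1][CH2:4][O:3][S:2]CC(C)(C)C>>CC[C:9](=[C:1]=[CH2:4])[S@@:2](CC(C)(C)C)=[O:3]`. As drawn, from left to right, this step is a [2,3]-sigmatropic rearrangement of a propargylic sulfenate to an allenyl sulfoxide. Reading the two structures side by side, C9 keeps its ethyl group and S2 keeps its neopentyl group, while the oxygen stays on sulfur and loses its link to the methylene carbon C4. C1-C4 rises to a double bond, and O3-S2 rises to a double bond as well. C9-C1 is drawn triple in the reactant and double in the product, and the three carbons C9, C1 and C4 thus form a chain of two double bonds. At the saddle point C9, C1, C4, O3 and S2 form a ring of five atoms.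

The saddle point and the minima on both sides were optimised at B3LYP-D3(BJ)/def2-SVP in the gas phase, and every other level in this discussion is a single point on those geometries. Two questions are open. How high does the saddle point stand above the reactant, and what is the energy of the product relative to the reactant? And how far do these two numbers differ from level to level?

For what follows, the level is B3LYP-D3(BJ)/def2-SVP in the gas phase and the energies are given in electronic energy, unless something else is named; a barrier is counted from the reactant at its lowest located minimum. The calculation gives a barrier of 22.9 kcal/mol in electronic energy above the reactant at its lowest located minimum at B3LYP-D3(BJ)/def2-SVP in the gas phase. For the two sides of the step it finds a 6.4 kcal/mol reaction energy in electronic energy between the separate, relaxed molecules of the two sides at B3LYP-D3(BJ)/def2-SVP in the gas phase.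

The same functional with another basis set comes next, as B3LYP-D3(BJ)/6-31G(d). On those geometries it yields a barrier of 21.7 kcal/mol in electronic energy above the reactant at its lowest located minimum at B3LYP-D3(BJ)/6-31G(d)//B3LYP-D3(BJ)/def2-SVP in the gas phase. The two sides of the step stand at a 4.5 kcal/mol reaction energy in electronic energy between the separate, relaxed molecules of the two sides at B3LYP-D3(BJ)/6-31G(d)//B3LYP-D3(BJ)/def2-SVP in the gas phase. Set against B3LYP-D3(BJ)/def2-SVP, B3LYP-D3(BJ)/6-31G(d)//B3LYP-D3(BJ)/def2-SVP lowers the barrier, counted from the reactant at its lowest located minimum, by 1.2 kcal/mol, both in electronic energy in the gas phase.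

Another functional enters with M06-2X/6-311+G(d,p). The saddle point now comes out with a barrier of 29.0 kcal/mol in electronic energy above the reactant at its lowest located minimum at M06-2X/6-311+G(d,p)//B3LYP-D3(BJ)/def2-SVP in the gas phase. The step carries a 9.5 kcal/mol reaction energy in electronic energy between the separate, relaxed molecules of the two sides at M06-2X/6-311+G(d,p)//B3LYP-D3(BJ)/def2-SVP in the gas phase. Set against B3LYP-D3(BJ)/def2-SVP, M06-2X/6-311+G(d,p)//B3LYP-D3(BJ)/def2-SVP raises the barrier, counted from the reactant at its lowest located minimum, by 6.1 kcal/mol, both in electronic energy in the gas phase.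

That functional also appears in M06-2X/def2-TZVP. On the same geometries it yields a barrier of 26.1 kcal/mol in electronic energy above the reactant at its lowest located minimum at M06-2X/def2-TZVP//B3LYP-D3(BJ)/def2-SVP in the gas phase. For the two sides the calculation has a 1.8 kcal/mol reaction energy in electronic energy between the separate, relaxed molecules of the two sides at M06-2X/def2-TZVP//B3LYP-D3(BJ)/def2-SVP in the gas phase. Set against B3LYP-D3(BJ)/def2-SVP, M06-2X/def2-TZVP//B3LYP-D3(BJ)/def2-SVP raises the barrier, counted from the reactant at its lowest located minimum, by 3.2 kcal/mol, both in electronic energy in the gas phase.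

The third functional comes in two levels, beginning with ωB97X-D/6-311+G(d,p). The saddle point here has a barrier of 27.6 kcal/mol in electronic energy above the reactant at its lowest located minimum at ωB97X-D/6-311+G(d,p)//B3LYP-D3(BJ)/def2-SVP in the gas phase. The step carries a 6.7 kcal/mol reaction energy in electronic energy between the separate, relaxed molecules of the two sides at ωB97X-D/6-311+G(d,p)//B3LYP-D3(BJ)/def2-SVP in the gas phase. Set against B3LYP-D3(BJ)/def2-SVP, ωB97X-D/6-311+G(d,p)//B3LYP-D3(BJ)/def2-SVP raises the barrier, counted from the reactant at its lowest located minimum, by 4.7 kcal/mol, both in electronic energy in the gas phase.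

The remaining level is ωB97X-D/def2-SVP. On those geometries it yields a barrier of 29.8 kcal/mol in electronic energy above the reactant at its lowest located minimum at ωB97X-D/def2-SVP//B3LYP-D3(BJ)/def2-SVP in the gas phase. The two sides of the step stand at a 9.4 kcal/mol reaction energy in electronic energy between the separate, relaxed molecules of the two sides at ωB97X-D/def2-SVP//B3LYP-D3(BJ)/def2-SVP in the gas phase. Set against B3LYP-D3(BJ)/def2-SVP, ωB97X-D/def2-SVP//B3LYP-D3(BJ)/def2-SVP raises the barrier, counted from the reactant at its lowest located minimum, by 6.9 kcal/mol, both in electronic energy in the gas phase. By experiment this kind of rearrangement runs downhill, even where a calculation makes it uphill: in solution, propargylic sulfenates as a rule turn wholly into the allenyl sulfoxides.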